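Bonds to break and remake in `Cl[C:4]1=[CH:6][C@H:1]2CC[C@@H:9]1[C:7]2=[O:3]>>[O+:3]#[C-:7].Cl[C:4]1=[CH:9]CC[CH:1]=[CH:6]1`: C1-C7 and C9-C7 break, and no pair of atoms that starts unbonded ends up bonded; every other change is one of bond order, in the carbon ring and at the carbonyl group.

The step drawn here, read from left to right, is a cheletropic loss of carbon monoxide from a cyclic ketone to a diene.

Start with the ketone, `[O:3]=[C:7]1[C@H:9]2CC[C@@H:1]1[CH:6]=[C:4]2Cl`. It is bicyclic: a six-membered carbocycle made of C1, C6, C4, C9 and two methylene carbons, spanned by C7 as a one-atom bridge between C1 and C9. C7 is the carbonyl carbon, doubly bonded to O3, and its two other neighbours are those bridgehead carbons. C1 and C9 each bear one hydrogen and one methylene carbon, and both are drawn as stereocentres. The other link between the bridgeheads is the alkene unit, C6 and C4. C6 bears one hydrogen and is bonded to C1. C4 bears the chlorine and is bonded to C9. The two methylene carbons take part in no bond change.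

Once C1-C7 and C9-C7 are broken, C7 and O3 stand apart as carbon monoxide, `[C-:7]#[O+:3]`. C7-O3 rises to a triple bond, drawn with a formal plus charge on O3 and a formal minus charge on C7. In the ring, C1-C6 rises to a double bond, C4-C9 rises to a double bond and C6-C4 drops to a single bond. The diene `Cl[C:4]1=[CH:9]CC[CH:1]=[CH:6]1` is a six-membered ring with its chlorine on C4, and C1 and C9 are alkene carbons, no longer stereocentres.

In this class one molecule passes through the saddle point; level, geometries and harmonic frequencies: B3LYP-D3(BJ)/def2-SVP, gas phase; both barriers count from the reactant at its lowest located minimum. The energy that vibrations keep at absolute zero, the zero-point energy, differs between starting point and saddle point: that difference is added. A correction of -2.5 kcal/mol leads from 33.4 kcal/mol in electronic energy to 30.9 kcal/mol with zero-point energy. 383 reactions counted for the class: a median correction of -2.5 kcal/mol, four in five between -2.8 kcal/mol and -2.3 kcal/mol. A margin of 0.3 kcal/mol around the electronic barrier less 2.5 kcal/mol took in at least four in five of these reactions: keep it for a further reaction. Here: 30.9 kcal/mol with the median correction, 30.9 kcal/mol by the calculation: 0.0 kcal/mol apart, inside the margin.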